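Which groups sit on the reacting atoms, and next to them? The step as drawn is `C[O:4][C:1][CH2:6]C(F)(F)F>>C[O:4]/[CH:1]=[CH:6]/C(F)(F)F`.

As drawn, from left to right, this step is a 1,2-shift of hydrogen in a singlet carbene.

What is the molecule on the left? It is `C[O:4][C:1][CH2:6]C(F)(F)F`. Its carbene carbon C1 carries a methoxy group through O4 and has C6 as its one carbon neighbour. C6 is a methylene carbon: it bears H6, one further hydrogen and the trifluoromethyl group.

What is the molecule on the right? It is `C[O:4]/[CH:1]=[CH:6]/C(F)(F)F`, an alkene with the methoxy group on C1 and the trifluoromethyl group on C6, the two drawn trans to each other. Each of these alkene carbons bears one hydrogen.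

Which bonds differ between the two sides? H6-C1 is new and H6-C6 is gone: H6 passes from C6 to C1. C6-C1 rises to a double bond.

All energies are electronic energies in the gas phase; by reaction energy is meant the difference between the reactant and the product, each at its lowest located minimum; both levels are run on one set of geometries, from B3LYP-D3(BJ)/def2-SVP.

This step's reaction energy reads -52.4 kcal/mol at B3LYP-D3(BJ)/def2-SVP and -48.5 kcal/mol at ωB97M-V/def2-TZVP, a shift of +3.9 kcal/mol.

Over 117 counted steps of this class, the shift has its median at +3.7 kcal/mol; +2.6 kcal/mol to +5.4 kcal/mol holds eight of ten; this step is among those counted and lies inside that span.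

With a further step of this class in hand, add 3.7 kcal/mol to the value at B3LYP-D3(BJ)/def2-SVP, and the result estimates that step's reaction energy at ωB97M-V/def2-TZVP, give or take 1.7 kcal/mol (how far that span reaches from its median); such a margin covers the move from one level to the other and says nothing of the error left at the second.

This step by the rule: -52.4 kcal/mol plus 3.7 kcal/mol comes to -48.7 kcal/mol; the calculation at ωB97M-V/def2-TZVP has -48.5 kcal/mol; the two values lie 0.2 kcal/mol apart, inside the margin.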